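The two reactants differ in one group: `Cc1c[c:1]2c(cc1F)[c:10]([C:9](=[O:6])[O-:7])[n:5][o:8]2`, the methyl member, has a methyl group on the six-membered ring where `O=[N+]([O-])c1c[c:1]2c(cc1F)[c:10]([C:9](=[O:6])[O-:7])[n:5][o:8]2`, the nitro member, has a nitro group. Both carry the same fluorine beside the varied group, the same fused five-membered ring and the same carboxylate.

What happens to them? For the methyl member the step is drawn as `Cc1c[c:1]2c(cc1F)[c:10]([C:9](=[O:6])[O-:7])[n:5][o:8]2>>Cc1c[c:1]([O-:8])c([C:10]#[N:5])cc1F.[C:9](=[O:6])=[O:7]`, and the nitro member is drawn alike. C9-C10 breaks and N5-O8 breaks. C9 leaves with O6 and O7 as carbon dioxide, C10 and N5 end as the cyano group, and O8 stays on C1 as an oxide.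

Where does the varied group stand relative to all this? Its ring carbon gains and loses no bond, and one ring carbon bearing hydrogen lies between it and C1. The group is further off than the next atom to a reacting centre. Does a group at that distance reach the barrier at all? And if it does, what differs at the transition state?

The energies need a convention: unless the sentence names something else, read every energy as electronic energy at ωB97M-V/def2-TZVP on geometries from B3LYP-D3(BJ)/ma-def2-SVP (with p functions on hydrogen) in a conductor-like polarizable continuum model of acetonitrile and every barrier as measured from the reactant at its lowest located minimum; the geometries were optimised in that medium too. For the barrier itself, from the nitro member to the methyl member the barrier in electronic energy above the reactant at its lowest located minimum at ωB97M-V/def2-TZVP//B3LYP-D3(BJ)/ma-def2-SVP (with p functions on hydrogen) in a conductor-like polarizable continuum model of acetonitrile goes up by 2.0 kcal/mol, from 27.5 kcal/mol to 29.5 kcal/mol.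

The transition states are the next thing to inspect, and how far a bond has come needs a measure: bond orders are Wiberg bond orders in the IAO basis, at B3LYP-D3(BJ)/ma-def2-SVP (with p functions on hydrogen). The varied group stands on the ring that holds C1, and O8 sits on C1. The bond to ask about now is N5-O8. How long is it in each member? In the optimised structures, N5-O8 at the transition state of the nitro member, 2.06 Å, is shorter than that bond at the transition state of the methyl member, 2.12 Å.

What of the other breaking bond, and of the way the two bonds share the change? Here the two members are about the same in the C9-C10 distance, the mean share of their change in bond order that the two breaking bonds have made and the synchronicity, all at the transition state.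

Which breaking bond has come further within each member? The calculation finds that at the transition state of the methyl member, N5-O8 is further along than C9-C10. Likewise, N5-O8 is further along than C9-C10 at the transition state of the nitro member.

Where on the path do these saddle points stand? Computed for the pair, the transition state is central in both members.

Where does the step end? For the two products, the reaction energy in electronic energy between the separate, relaxed molecules of the two sides at ωB97M-V/def2-TZVP//B3LYP-D3(BJ)/ma-def2-SVP (with p functions on hydrogen) in a conductor-like polarizable continuum model of acetonitrile for the methyl member, -21.2 kcal/mol, is higher than that for the nitro member, -24.8 kcal/mol.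

Does the barrier go along with the N5-O8 distance at the transition state?

In this pair the lower barrier in electronic energy above the reactant at its lowest located minimum at ωB97M-V/def2-TZVP//B3LYP-D3(BJ)/ma-def2-SVP (with p functions on hydrogen) in a conductor-like polarizable continuum model of acetonitrile goes with the shorter N5-O8 distance at the transition state.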